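On seeing `C=CCCC(=C)c1cccnc1` drawn on both sides of the arrow, the forecaster thought of a hexadiene that rearranges into itself. The labelled reaction is `c1cncc([C:7]([CH2:9][CH2:6][CH:5]=[CH2:4])=[CH2:3])c1>>c1cncc([C:7](=[CH2:9])[CH2:3][CH2:4][CH:5]=[CH2:6])c1`. Read off the drawing, the bookkeeping is simple. C6-C9 breaks and C4-C3 forms. C7-C3 drops to a single bond and C9-C7 rises to a double bond. On the other side of the chain C4-C5 drops to a single bond and C5-C6 rises to a double bond. The pyridyl ring hangs on C7, the carbon that is joined to both C3 and C9, and it stays there throughout.

The forecaster reasoned that a starting material and a product of the same constitution should leave neither side with an energetic advantage. It reasoned that the saddle point should therefore sit midway along the path, and that the two changing sigma bonds should have equal lengths there. The forecaster pictured some radical character building up on C7 as the six carbons come together in the chair. It thought that a conjugating ring on that carbon would stabilise this character, and that the barrier should come down somewhat from that of a bare hexadiene. The forecaster argued that the same stabilisation would tighten the saddle point, so that both partial bonds should be shorter than in the unsubstituted parent. In the forecaster's view the ring nitrogen would add nothing of note, since it was thought to lie outside direct conjugation with the reacting carbon.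

Now to the optimised structures, geometry before energy. At the saddle point the reacting atoms form a ring of six in the chair shape, and the vibrational analysis returns a single imaginary frequency of 392i cm-1. The sigma bond to be given up starts as an ordinary single bond, with C6-C9 at 1.54 Å at the reactant end of the path. The bond that takes its place ends up with C4-C3 at 1.54 Å at the product end of the path. What matters is the point in between. For the new bond the calculation finds C4-C3 at 1.79 Å at the transition state. On this distance, the forecast of 1.88 Å for C4-C3 is 0.09 Å longer than the calculated value and counts as a hit. The old bond has stretched to C6-C9 at 1.80 Å. The forecast of 1.88 Å for C6-C9 is 0.08 Å longer than the calculated value and counts as a hit.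

How far has each bond come in electronic terms? A word on definitions is needed here: the charges are IAO charges and the bond orders are of Wiberg's kind, in the IAO basis, at B3LYP-D3(BJ)/def2-SVP. The two partial sigma bonds show a C4-C3 bond order of 0.68 at the transition state and a C6-C9 bond order of 0.67. Counted as progress, C4-C3 has made 69% of its change in bond order, while C6-C9 has made 32% of its change in bond order. For the pair, the two forming and breaking bonds have made 51% of their change in bond order on average. Regarding the place of the saddle point on the path, the blind forecast that the transition state would be central holds: this is a central transition state.

The four flanking bonds of the chain can be checked in the same way. The allyl unit that carries the pyridyl ring has a C9-C7 bond order of 1.27 at the transition state and a C7-C3 bond order of 1.25. The unsubstituted unit has a C5-C6 bond order of 1.32 and a C4-C5 bond order of 1.31.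

That leaves the energies, and the convention has to be stated: the level is ωB97M-V/def2-TZVP//B3LYP-D3(BJ)/def2-SVP in the gas phase and the energies are given in free energy (harmonic, 1 M), unless something else is named; a barrier is counted from the minimum at the reactant end of the path. The two ends of the path are separated by a reaction energy of -0.1 kcal/mol in free energy (harmonic, 1 M) between the minima at the two ends of the path at ωB97M-V/def2-TZVP//B3LYP-D3(BJ)/def2-SVP in the gas phase. A continuum solvent was tried on the climb as well: going from the gas phase to the SMD (solvation model based on density) continuum model of toluene at B3LYP-D3(BJ)/def2-SVP, in electronic energy, lowers the barrier, counted from the reactant at its lowest located minimum, by 1.4 kcal/mol. For the polar medium, going from the gas phase to the SMD (solvation model based on density) continuum model of acetonitrile at B3LYP-D3(BJ)/def2-SVP, in electronic energy, lowers the barrier, counted from the reactant at its lowest located minimum, by 1.6 kcal/mol. The height of the climb depends on the functional that is asked. One hybrid returns a barrier in free energy (harmonic, 1 M) above the minimum at the reactant end of the path at PBE0-D3(BJ)/def2-TZVP//B3LYP-D3(BJ)/def2-SVP in the gas phase that comes to 29.7 kcal/mol. The method that supplied the geometries has a barrier in free energy (harmonic, 1 M) above the minimum at the reactant end of the path at B3LYP-D3(BJ)/def2-SVP in the gas phase that comes to 31.4 kcal/mol. The reference method of this study yields a barrier in free energy (harmonic, 1 M) above the minimum at the reactant end of the path at ωB97M-V/def2-TZVP//B3LYP-D3(BJ)/def2-SVP in the gas phase that comes to 37.9 kcal/mol. Set against that figure, the blind forecast of 30.0 kcal/mol for the barrier in free energy (harmonic, 1 M) above the minimum at the reactant end of the path at ωB97M-V/def2-TZVP//B3LYP-D3(BJ)/def2-SVP in the gas phase lies 7.9 kcal/mol under the calculated value.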